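The forecaster thought of a cyclic array of six atoms the moment it saw this step: `CCOC(=O)[C@H:2]([CH:8]=[CH2:3])[O:1][C:4](C(F)(F)F)=[NH:7]>>CCOC(=O)/[CH:2]=[CH:8]/[CH2:3][NH:7][C:4](C(F)(F)F)=[O:1]`. As drawn, from left to right, this step is a [3,3]-sigmatropic rearrangement of an allylic imidate to an amide (the Overman type).

Reading the drawing on the left: C2 carries the ester group, O1 and C8, and C8 is double bonded to the end carbon C3. O1 is joined to C4, which bears the trifluoromethyl group and a double bond to N7. On the right, C2 and C8 are double bonded, C3 carries N7, and C4 carries O1 as an amide carbonyl. The six atoms of the array run O1, C2, C8, C3, N7, C4 and back to O1. So N7-C3 forms and O1-C2 breaks in the same step, while C2-C8 rises to a double bond, C8-C3 drops to a single bond, C4-O1 rises to a double bond and N7-C4 drops to a single bond.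

The forecaster reasoned that the ester group on C2 would be electron withdrawing and would conjugate with the forming double bond. It expected that group to stabilise the partial cationic or radical character that should develop on C2 as the carbon-oxygen bond loosened (a mistake for the cationic case, since an ester stabilises an adjacent radical but destabilises an adjacent cation). The forecaster concluded that this would lower the barrier relative to an unsubstituted allylic imidate. The trifluoromethyl group on C4 should pull electron density from the imidate and make N7 a weaker nucleophile, and it was thought to weigh on the barrier only slightly. The forecaster pictured a dissociative transition state with O1-C2 stretched and N7-C3 still long. The forecaster concluded that the transition state would be central. It expected a barrier a little below that of a plain allylic imidate.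

Now the calculation, geometry ahead of energy. Its saddle point has the six atoms of the ring lying roughly as in the chair form of cyclohexane, and the ester carbonyl is s-cis, its oxygen on the same side of its bond to C2 as the forming double bond C2-C8. The carbon-oxygen bond that has to break starts as an O1-C2 distance of 1.44 Å at the reactant end of the path, and the saddle point has an O1-C2 distance of 1.99 Å at the transition state. The forecast of 2.02 Å for O1-C2 came out 0.03 Å too long, which counts as a hit. The new bond ends up as an N7-C3 distance of 1.45 Å at the product end of the path, and back at the saddle point stands an N7-C3 distance of 2.30 Å at the transition state. The forecast of 2.25 Å for N7-C3 came out 0.05 Å too short, which counts as a hit.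

How far have the bonds come? For what comes next, by bond order is meant the Wiberg bond order in the IAO basis, by charge the IAO charge, at B3LYP-D3(BJ)/def2-SVP. The two bonds being made and broken stand at a bond order of 0.26 for N7-C3 at the transition state and a bond order of 0.37 for O1-C2. N7-C3 has made 26% of its change in bond order, and O1-C2 has made 59% of its change in bond order. The two bonds drawn single on the left and double on the right show a bond order of 1.36 for C4-O1 and a bond order of 1.37 for C2-C8. The two drawn double on the left and single on the right show a bond order of 1.59 for N7-C4 and a bond order of 1.56 for C8-C3. The two forming and breaking bonds have made 42% of their change in bond order on average. The blind forecast that the transition state would be central holds: the transition state is central. As for the sequence, along the path N7-C3 lags behind O1-C2, and along the path the bonds change in one stage.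

Charges next, atom by atom. The oxygen of the breaking bond has O1 with a charge of -0.32 e at the reactant end of the path, then O1 with a charge of -0.43 e at the transition state. At its carbon we have C2 with a charge of 0.04 e at the reactant end of the path, then C2 with a charge of -0.01 e at the transition state. The new bond's nitrogen appears as N7 with a charge of -0.42 e at the reactant end of the path, then N7 with a charge of -0.44 e at the transition state. Its carbon appears as C3 with a charge of -0.27 e at the reactant end of the path, then C3 with a charge of -0.16 e at the transition state.

Energies now, with one convention: energies are given in enthalpy at ωB97M-V/def2-TZVP//B3LYP-D3(BJ)/def2-SVP in the gas phase and a barrier is counted from the reactant at its lowest located minimum, unless something else is named. Across the whole step the calculation has a reaction energy of -19.2 kcal/mol at ωB97M-V/def2-TZVP//B3LYP-D3(BJ)/def2-SVP in the gas phase, in enthalpy, between the reactant and the product, each at its lowest located minimum. The climb to the saddle point comes to a 35.8 kcal/mol barrier at ωB97M-V/def2-TZVP//B3LYP-D3(BJ)/def2-SVP in the gas phase, in enthalpy, above the reactant at its lowest located minimum. The blind forecast of 25.0 kcal/mol for the barrier in enthalpy above the reactant at its lowest located minimum at ωB97M-V/def2-TZVP//B3LYP-D3(BJ)/def2-SVP in the gas phase came out 10.8 kcal/mol too low.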